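`[F:9][C:4][F:6].CC(C)(c1ccc([N+](=O)[O-])cc1)[C:1]#[CH:5]`

Two fluorine atoms sit on the carbene carbon C4, and a quaternary carbon stands next to the alkyne carbon C1, in the reaction `[F:9][C:4][F:6].CC(C)(c1ccc([N+](=O)[O-])cc1)[C:1]#[CH:5]>>CC(C)(c1ccc([N+](=O)[O-])cc1)[C:1]1=[CH:5][C@@:4]1([F:9])[F:6]`. The step drawn here, read from left to right, is an addition of a singlet carbene to an alkyne (a cyclopropene forms).

The first reactant, `[F:9][C:4][F:6]`, is difluorocarbene: a single carbon, C4, that carries the fluorine atoms F9 and F6 and has no other substituent. The second reactant, `[CH:5]#[C:1]C(C)(C)c1ccc([N+](=O)[O-])cc1`, is a terminal alkyne whose triple bond joins C1 and C5. C5 is the terminal carbon and bears one hydrogen atom. C1 bears the quaternary carbon, which carries two methyl groups and a six-membered aromatic ring. That ring has a nitro group in the para position relative to the quaternary carbon. The ring and its nitro group are therefore attached to the alkyne through that one saturated carbon, which has no hydrogen of its own. The three reacting carbons are C4 of the carbene and C1 and C5 of the alkyne. The methyl groups, the aryl ring and the nitro group are drawn identically on both sides of the arrow. C4 has to bond to both alkyne carbons: C4-C5 forms and C4-C1 forms in the same step, while C1-C5 drops to a double bond. The product, `CC(C)([C:1]1=[CH:5][C:4]1([F:9])[F:6])c1ccc([N+](=O)[O-])cc1`, contains a new three-membered ring, a cyclopropene, in which C4 bears two fluorine atoms and C5 retains its hydrogen atom, with the quaternary carbon on C1.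

On geometries from B3LYP-D3(BJ)/def2-SVP throughout: electronic energies in the gas phase, with barriers from the separated molecules. This step's barrier is 4.1 kcal/mol at B3LYP-D3(BJ)/def2-SVP and 11.4 kcal/mol at ωB97M-V/def2-TZVP: it moves by +7.3 kcal/mol. Over 30 steps of the class, computed alike, that change has a median of +6.7 kcal/mol; its middle eight tenths run from +5.7 kcal/mol to +7.3 kcal/mol: this step lies at the upper edge of that span. The barrier at B3LYP-D3(BJ)/def2-SVP with the class's median added came within 1.0 kcal/mol of the barrier at ωB97M-V/def2-TZVP in eight of ten or more of these steps: allow for as much on a next step of the class. This step's own sum, 10.8 kcal/mol, misses its barrier at ωB97M-V/def2-TZVP by 0.6 kcal/mol: within the allowance; with nothing added the two barriers lie 7.3 kcal/mol apart; this step is itself among the 30 steps counted.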